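`[c:2]1c(c(ccc1/C=C(\C(c1ccc(Br)cc1)=O)Sc1ccc(Br)cc1)Br)OC[CH:4]=[CH2:8]`

The bonds in play are C8-C2 and C8-C4, in this step: `[c:2]1c(c(ccc1/C=C(\C(c1ccc(Br)cc1)=O)Sc1ccc(Br)cc1)Br)OC[CH:4]=[CH2:8]>>c1(ccc([c:2]2[CH2:8][CH:4]COc21)/C=C(\C(=O)c1ccc(cc1)Br)Sc1ccc(Br)cc1)Br`. C8-C2 is the new bond. It joins C2, the open ring carbon of the arene, to C8, the terminal methylene carbon of the allyl group. C8-C4 drops to a single bond. Nothing is drawn as breaking. In the product the unpaired electron is drawn on C4, the inner allyl carbon, which carries one hydrogen and is bonded to the methylene group on the ether oxygen. In kind, the step is an attack of an aryl radical on an allyl group that makes a six-membered ring.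

Now the neighbours. On one side of C2 stands the ring carbon bearing that oxygen. On the other side stands the ring carbon bearing the alkene chain with its sulfur and its ketone. A bromine sits on the ring next to the oxygen-bearing carbon.

How close does C8 come to C2 in the transition structure, and how much has C8-C4 stretched there? The calculation returns a C8-C2 separation of 2.33 Å at the transition state, with a C8-C4 distance of 1.35 Å at the transition state. For scale, C8-C4 spans a C8-C4 distance of 1.33 Å at the start of the path and a C8-C4 distance of 1.48 Å at the path's product end. For C8-C2 the scale is a C8-C2 distance of 1.51 Å at the path's product end.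

What does the closure cost, and what is the balance of the whole step? As for the energy, energies are gas-phase electronic energy, counted from the minimum on the reactant side. The neural network potential OrbMol v2 supplied structures and energies. The closure comes at a barrier of 5.1 kcal/mol. For the whole step the computation gives a reaction energy of -39.7 kcal/mol between the path's two minima. One initial conformer lies behind the barrier. The potential was built to copy ωB97M-V in def2-TZVPD.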